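Start with what is drawn. The dipole `[O-:8][N+:2]#[C:7]Cl` carries a chlorine on C7, which is joined to N2, and N2 bears the formally negative O8. The alkene `[CH2:6]=[C:4](Br)C(=O)OC` has a bromine and a methyl ester group on C4, while C6 is a plain methylene end. In the product `COC(=O)[C@:4]1(Br)[CH2:6][O:8][N:2]=[C:7]1Cl` the bonds C7-C4 and O8-C6 are new bonds. A five-membered ring results, and C4 has four non-hydrogen neighbours in it.

From the structures alone, the forecaster reasoned that the ester and the bromine would help the dipole to attack. It thought that the approach of the chlorinated C7 to the fully substituted C4 would add something to the climb. The forecaster judged that the chlorinated dipole would be a somewhat sluggish partner. It also expected the ester to stay conjugated with the alkene on the s-cis path, which should keep the climb in check. For the reaction energy, the forecaster argued that trading two pi bonds for two sigma bonds should release a great deal. It expected the lost ester conjugation and the new quaternary centre to take some of that back.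

Before any energy, a word on convention: energies are given in electronic energy at ωB97M-V/def2-TZVP//B3LYP-D3(BJ)/def2-SVP in the gas phase, unless something else is named, and a barrier is counted from the separated molecules. For this saddle point the calculation gives a barrier in electronic energy above the separated molecules at ωB97M-V/def2-TZVP//B3LYP-D3(BJ)/def2-SVP in the gas phase that comes to 8.8 kcal/mol. On the height of the climb, the blind forecast of 10.5 kcal/mol for the barrier in electronic energy above the separated molecules at ωB97M-V/def2-TZVP//B3LYP-D3(BJ)/def2-SVP in the gas phase was 1.7 kcal/mol too high, which counts as a hit. The ring closure itself comes with a reaction energy of -55.5 kcal/mol in electronic energy between the separate, relaxed molecules of the two sides at ωB97M-V/def2-TZVP//B3LYP-D3(BJ)/def2-SVP in the gas phase. The blind forecast of -41.0 kcal/mol for the reaction energy in electronic energy between the separate, relaxed molecules of the two sides at ωB97M-V/def2-TZVP//B3LYP-D3(BJ)/def2-SVP in the gas phase was 14.5 kcal/mol too high.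

The same saddle point can be quoted from another starting point. The two partners form a complex on their way in, and from there one finds a barrier in electronic energy above the complex of the two partners at ωB97M-V/def2-TZVP//B3LYP-D3(BJ)/def2-SVP in the gas phase that comes to 13.3 kcal/mol. At the level of the geometry, counted from the complex of the two partners the barrier in electronic energy at B3LYP-D3(BJ)/def2-SVP in the gas phase is 6.7 kcal/mol higher than counted from the separated molecules. The depth of the complex is no sharp number here: in a double-zeta basis close partners borrow each other's basis functions, and that lowers both the complex and the transition state by a few kcal/mol against the separated molecules.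

What do other levels say on the same geometries? In the computed series, keeping the structures of the saddle point and of the minima on both sides as B3LYP-D3(BJ)/def2-SVP gave them, the barrier in electronic energy above the separated molecules in the gas phase is 4.0 kcal/mol at B3LYP-D3(BJ)/def2-SVP, 10.8 kcal/mol at B3LYP/6-31G(d), 2.4 kcal/mol at B3LYP-D3(BJ)/6-31G(d), 8.2 kcal/mol at M06-2X/6-31G(d) and 8.8 kcal/mol at ωB97M-V/def2-TZVP. Against the geometry's own level, in electronic energy in the gas phase, the change from B3LYP-D3(BJ)/def2-SVP to B3LYP/6-31G(d)//B3LYP-D3(BJ)/def2-SVP raises the barrier, counted from the separated molecules, by 6.8 kcal/mol. With the dispersion-corrected variant, in electronic energy in the gas phase, the change from B3LYP-D3(BJ)/def2-SVP to B3LYP-D3(BJ)/6-31G(d)//B3LYP-D3(BJ)/def2-SVP lowers the barrier, counted from the separated molecules, by 1.6 kcal/mol. Finally, in electronic energy in the gas phase, the change from B3LYP-D3(BJ)/def2-SVP to M06-2X/6-31G(d)//B3LYP-D3(BJ)/def2-SVP raises the barrier, counted from the separated molecules, by 4.2 kcal/mol.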